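`CC[O:9][C@:7]1(CN(C)C(C)=O)[N:3]=[N:4]1`

How high is the climb when the three-membered ring at C7 comes apart? Start from the drawing: `CC[O:9][C@:7]1(CN(C)C(C)=O)[N:3]=[N:4]1>>CC[O:9][C:7]CN(C)C(C)=O.[N:3]#[N:4]`. The step drawn here, read from left to right, is a loss of dinitrogen from a diazirine to a carbene.

Reading the left side: the ring holds C7, N3 and N4, with a double bond between the two nitrogens. C7 is the only ring carbon, and it carries two groups. One is an ethoxy group, attached through O9. The other is a methylene that leads to an amide nitrogen bearing a methyl group and an acetyl group. On the right side, C7 keeps O9 and the methylene carbon, while N3 and N4 leave as a separate molecule with a triple bond between them. So C7-N3 and C7-N4 break, and no new bond forms between separate atoms. Open questions: do the two breaks belong to a single stage? How far has each bond stretched at the saddle point? What happens at the ethoxy oxygen while C7 gives up the ring? Does the charge on C7 change on the way?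

The ring begins with C7-N3 measuring 1.46 Å at the reactant end of the path and C7-N4 measuring 1.46 Å. The path has a single stage. The saddle point, a structure with a single imaginary frequency of 496i cm-1, has 2.01 Å for C7-N3 and 1.72 Å for C7-N4 at the transition state.

Stretching is one measure; electron count between the atoms is another. By bond order is meant the Wiberg bond order in the IAO basis, by charge the IAO charge, at B3LYP-D3(BJ)/def2-SVP. The bond order of C7-N4 at the transition state, 0.68, is larger than that of C7-N3, 0.51. C7-N3 stands at 46% of its change in bond order at the transition state, and C7-N4 stands at 28% of its change in bond order. The pair of breaking bonds shows a synchronicity of 0.76 at the transition state. Placed between reactant and product, the saddle point is early.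

Now the two bonds that stay. The saddle point has N3-N4 with a bond order of 2.32 at the transition state and O9-C7 with a bond order of 1.29. For the charge question, C7 holds 0.32 e on C7 at the reactant end of the path, against 0.14 e on C7 at the transition state.

Back to the opening question. Barriers are counted from the reactant at its lowest located minimum; unless something else is named they are given in electronic energy, in the gas phase, at ωB97X-D/def2-TZVP//B3LYP-D3(BJ)/def2-SVP. The climb comes out as a 29.8 kcal/mol barrier above the reactant at its lowest located minimum, in electronic energy at ωB97X-D/def2-TZVP//B3LYP-D3(BJ)/def2-SVP in the gas phase. Does a polar continuum medium shift it? The barrier, counted from the reactant at its lowest located minimum, moves by 0.3 kcal/mol, which counts as about the same, on the way from the gas phase into the SMD (solvation model based on density) continuum model of acetonitrile, at B3LYP-D3(BJ)/def2-SVP, in electronic energy. And where does the step end? The two products stand at a reaction energy between the separate, relaxed molecules of the two sides, in electronic energy at ωB97X-D/def2-TZVP//B3LYP-D3(BJ)/def2-SVP in the gas phase that comes to 1.9 kcal/mol.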